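A: Start at the reactant end of the path, where every bond stands as drawn on the left: `Clc1ccc(-c2ccc[n:1][c:6]2[N:5]=[N+:2]=[N-:7])cc1>>Clc1ccc(-c2ccc[n:1]3[n:7][n:2][n:5][c:6]23)cc1`.

B: Read the left side for me. Which atoms matter here?

A: The six-membered ring is a pyridine ring, with N1 as its nitrogen. C6 is the ring carbon bonded to N1, and it carries a chain of three nitrogens: N5 on C6, then N2 in the middle, then N7 at the free end. A chlorophenyl group sits on the other ring carbon next to C6.

B: Which atoms of the chain carry the formal charges?

A: N2 bears the formal positive charge and N7 the formal negative one.

B: And the right side?

A: There the free end of the chain has closed onto the ring nitrogen. One bond forms: N1-N7. The product holds a five-membered ring of four nitrogen atoms and one carbon atom, fused to the six-membered ring. The two rings share N1 and C6. The chlorophenyl group stays on the same ring carbon.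

B: What do we call the step?

A: The step drawn here, read from left to right, is an azide-tetrazole ring closure.

B: Fix the terms for energies and bonds, then.

A: For all that comes, energies are given in electronic energy at B3LYP-D3(BJ)/def2-SVP in the gas phase, unless something else is named, and a barrier is counted from the minimum at the reactant end of the path. For the bonds, by bond order is meant the Wiberg bond order in the IAO basis.

B: With N1 in the ring and N7 at the free end of the chain, how far apart are the two atoms on the climb?

A: At 3% of the stretch of the path in which the bonds change the electronic energy at B3LYP-D3(BJ)/def2-SVP in the gas phase is 13.9 kcal/mol above the minimum at the reactant end of the path, with N1-N7 at 2.44 Å (bond order 0.10).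

B: Where does the transition state lie?

A: The transition state comes at 44% of the stretch of the path in which the bonds change. Judged by how far the bond changes have come, the transition state is early.

B: How high is the barrier?

A: The calculation finds a 19.4 kcal/mol barrier in electronic energy above the minimum at the reactant end of the path at B3LYP-D3(BJ)/def2-SVP in the gas phase. Right beside it stands a 19.6 kcal/mol barrier in electronic energy above the minimum at the reactant end of the path at ωB97M-V/def2-TZVP//B3LYP-D3(BJ)/def2-SVP in the gas phase.

B: How far along does N1-N7 reach the midpoint of its change?

A: N1-N7 is half changed at 60% of the stretch of the path in which the bonds change. Along the path the bonds change in one stage.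

B: And what do N1 and N7 look like on the far side of the barrier?

A: At 98% of the stretch of the path in which the bonds change the electronic energy at B3LYP-D3(BJ)/def2-SVP in the gas phase is 2.6 kcal/mol above the minimum at the reactant end of the path, with N1-N7 at 1.43 Å (bond order 1.10). The point at 98% of that stretch is not the path's end: its energy stands 4.0 kcal/mol above the minimum at the product end of the path. The calculation gives a reaction energy of -1.4 kcal/mol in electronic energy between the minima at the two ends of the path at B3LYP-D3(BJ)/def2-SVP in the gas phase.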